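`O=[C:4]1[CH:5]=[C:8](C(F)(F)F)[C@@H:1]1c1ccncc1>>O=[C:4]=[CH:5]/[C:8](C(F)(F)F)=[CH:1]/c1ccncc1`

`C[Si](C)(C)[C@@H:1]1[C:4](=O)[CH:5]=[C:8]1C(F)(F)F>>C[Si](C)(C)/[CH:1]=[C:8](\C(F)(F)F)[CH:5]=[C:4]=O`

The two reactions shown share their class: either one, taken from left to right as drawn, is an electrocyclic ring opening of a cyclobutenone to a vinylketene.

Only the group on C1 is changed: the 4-pyridyl member has a 4-pyridyl ring there, the trimethylsilyl member a trimethylsilyl group. On the left-hand side of each reaction stands a four-membered carbon ring made up of C1, C4, C5 and C8. C4 is the ketone carbon, C5 carries a hydrogen and is double-bonded to C8, C8 bears the trifluoromethyl group, and C1 carries a hydrogen and the changed group. On the right-hand side of each stands an open chain with the ring gone: the oxygen on C4 is at one end, and C1 is at the other with its hydrogen and the changed group.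

The bond changes are the same in both members. C4-C1 breaks. C4-C5 rises to a double bond, which gives the ketene unit of oxygen, C4 and C5. C8-C1 rises to a double bond. C5-C8 drops to a single bond.

The changed group sits directly on C1 on both sides. On the left-hand side C1 is an end of the bond that breaks; on the right-hand side C1 is an end of the new double bond to C8. In the 4-pyridyl member the link to C1 runs through a ring carbon, with the ring nitrogen across the ring from that carbon. In the trimethylsilyl member the link to C1 runs through silicon, which carries three methyl groups.

Reaction energies are ranked with their signs, the more negative being the lower, and not ranked at 1.0 kcal/mol or less apart; only the level changes; the reaction energies stay electronic and in the gas phase; at neither level is a structure relaxed again: reactants and products stand as optimised at B3LYP-D3(BJ)/def2-SVP; both reaction energies are defined alike: the difference between the reactant and the product, each at its lowest located minimum, with the left-hand side subtracted.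

The 4-pyridyl member's reaction energy at B3LYP-D3(BJ)/def2-SVP amounts to -5.6 kcal/mol, the trimethylsilyl member's to -3.6 kcal/mol; the two differ by 2.0 kcal/mol, with the 4-pyridyl member the lower.

For the reaction energy at B3LYP-D3(BJ)/def2-TZVP the calculation returns -6.9 kcal/mol for the 4-pyridyl member and -5.4 kcal/mol for the trimethylsilyl member: a difference of 1.5 kcal/mol, and the 4-pyridyl member lies lower.

The difference, the trimethylsilyl member's reaction energy less the 4-pyridyl member's, is itself a reaction energy: that of a formal exchange, the trimethylsilyl member's reaction run forwards and the 4-pyridyl member's run backwards.

Between B3LYP-D3(BJ)/def2-SVP and B3LYP-D3(BJ)/def2-TZVP the shifts in reaction energy are -1.3 kcal/mol for the 4-pyridyl member, -1.8 kcal/mol for the trimethylsilyl member; with its sign, the difference is +2.0 kcal/mol before and +1.5 kcal/mol after the change, 0.5 kcal/mol apart.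

From 307 reactions of this class 350 pairs were formed and counted: a pair's difference changes by a median of 0.7 kcal/mol, against 1.9 kcal/mol for a reaction energy alone, both as sizes; in eight pairs out of ten the change is 1.4 kcal/mol or less; 259 pairs can be ranked at B3LYP-D3(BJ)/def2-SVP, and at B3LYP-D3(BJ)/def2-TZVP the ranking is unchanged in 220, reversed in none and lost, as too close, in 39; that count includes this pair.

If a further pair from the class is to be judged, take the difference as it stands at B3LYP-D3(BJ)/def2-SVP and use that value at B3LYP-D3(BJ)/def2-TZVP: eight pairs out of ten stay within 1.4 kcal/mol; of the 259 ranked pairs the ranking survives in 220; one reaction energy alone shifts by 1.9 kcal/mol in the median, at least double the 0.7 kcal/mol of a difference; agreement between the two settings is counted; the accuracy of either level is a separate matter.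

This pair: a change of 0.5 kcal/mol in the difference, within the 1.4 kcal/mol that covers eight pairs in ten; the ranking is the same both times: the 4-pyridyl member lies lower at B3LYP-D3(BJ)/def2-SVP and at B3LYP-D3(BJ)/def2-TZVP.

How often such an estimate holds was counted on some computed cases of the class; for further cases it may hold less often.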